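In `CC(=O)[CH:2]=[N+:7]=[N-:9]` the diazo carbon C2 carries an acetyl group and one hydrogen, and the chain runs on through N7, with a formal positive charge, to N9, with a formal negative charge. In `COC[CH:1]=[S:4]` the thiocarbonyl carbon C1, double-bonded to S4, carries a methoxymethyl group and one hydrogen. The product drawn from these two molecules is `COC[C@@H:1]1[N:9]=[N:7][C@H:2](C(C)=O)[S:4]1`. The step drawn here, read from left to right, is a 1,3-dipolar cycloaddition of a diazo compound to a thiocarbonyl group. Two bonds form: C2-S4 joins the acetyl-bearing carbon to the sulfur, and N9-C1 joins the terminal nitrogen to the thiocarbonyl carbon. C2-N7 drops to a single bond, and S4-C1 drops to a single bond. The product is a five-membered ring of C1, N9, N7, C2 and S4, with no formal charge on any atom. C1 and C2 are both drawn there as stereocentres. In the calculation, the reacting atoms at the saddle point form a ring of five atoms, and the arrangement is s-cis: the oxygen of the carbonyl group on C2 lies on the same side of its bond to C2 as the double bond C2-N7. No structure was relaxed in a solvent model: each such model acts on the gas-phase geometries as they are; every barrier here is an electronic energy at B3LYP-D3(BJ)/def2-SVP; every barrier is taken from the separated molecules. This step's barrier stands at 4.9 kcal/mol in a conductor-like polarizable continuum model of acetonitrile and at 4.2 kcal/mol in the SMD (solvation model based on density) continuum model of acetonitrile, a shift of -0.7 kcal/mol with the change of model. Taking the 48 counted steps of the class together, the median of the shifts is -0.6 kcal/mol, and -0.9 kcal/mol to -0.1 kcal/mol is the span of eight in ten; this step belongs to those counted and lies within that span. Where a further step of this class comes in, its barrier in the conductor-like model of acetonitrile less 0.6 kcal/mol stands for the one in the SMD model of acetonitrile, in most cases within 0.5 kcal/mol, the span's greatest distance from the median; the margin speaks of the shift alone and leaves open whether either model is right; more than half of the median shift is margin here (0.5 kcal/mol of 0.6 kcal/mol): the direction carries to a further step, the size much less so. On the present step 4.9 kcal/mol less 0.6 kcal/mol comes out at 4.3 kcal/mol; the barrier computed in the SMD model of acetonitrile is 4.2 kcal/mol; the gap, 0.1 kcal/mol, lies inside the margin; had nothing been taken off, 0.7 kcal/mol would lie between the two.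

How often such an estimate holds was counted on some computed cases of the class; for further cases it may hold less often.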